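In the reaction `CN(C)C(=O)[C@H:9]1O[CH2:5][CH:7]=[CH:3]1>>CN(C)C(=O)[c:9]1o[cH:5][cH:7][cH:3]1.[H][H]`, C9 carries the dimethylamide group, H9 and the ring oxygen, while C5 carries H5 and is joined to the same oxygen. As drawn, from left to right, this step is a loss of dihydrogen from a five-membered ring (a 1,4-elimination across the ring). H9-H5 forms, H9-C9 breaks and C5-H5 breaks; C9-C3 rises to a double bond, C7-C5 rises to a double bond and C3-C7 drops to a single bond.

The forecaster reasoned that the barrier would be set mainly by the cost of stretching C9-H9 and C5-H5 at once before H9-H5 is well formed. The forecaster argued that forming a furan ring should repay less of this cost than forming a benzene ring, and that the transition state should be late and high. The carbonyl of the dimethylamide group was expected to help a little by conjugating with the developing p orbital on C9. The forecaster reasoned that trading C9-H9 and C5-H5 for H9-H5 and the furan ring would be slightly uphill in enthalpy. The forecaster reasoned that losing the vibrations of those two bonds should remove more zero-point energy than the new molecule adds, so the electronic reaction energy should be clearly positive. Amide conjugation in the product should trim it slightly.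

The level is ωB97M-V/def2-TZVP//B3LYP-D3(BJ)/def2-SVP in the gas phase and the energies are given in electronic energy, unless something else is named; a barrier is counted from the reactant at its lowest located minimum. The saddle point of this step stands at a barrier of 52.9 kcal/mol in electronic energy above the reactant at its lowest located minimum at ωB97M-V/def2-TZVP//B3LYP-D3(BJ)/def2-SVP in the gas phase. The blind forecast of 53.0 kcal/mol for the barrier in electronic energy above the reactant at its lowest located minimum at ωB97M-V/def2-TZVP//B3LYP-D3(BJ)/def2-SVP in the gas phase lies 0.1 kcal/mol over the calculated value and counts as a hit.

Zero-point energy is the vibrational energy that a molecule keeps even at absolute zero. With that term included, the saddle point stands at a barrier of 48.3 kcal/mol in electronic energy with zero-point energy above the reactant at its lowest located minimum at ωB97M-V/def2-TZVP//B3LYP-D3(BJ)/def2-SVP in the gas phase. Enthalpy comes next, with a barrier of 47.9 kcal/mol in enthalpy above the reactant at its lowest located minimum at ωB97M-V/def2-TZVP//B3LYP-D3(BJ)/def2-SVP in the gas phase. Free energy then shows a barrier of 48.9 kcal/mol in free energy (harmonic, 1 atm) above the reactant at its lowest located minimum at ωB97M-V/def2-TZVP//B3LYP-D3(BJ)/def2-SVP in the gas phase. Grimme's treatment of the low modes, at the other standard state, gives a barrier of 48.7 kcal/mol in free energy (low modes after Grimme, 1 M) above the reactant at its lowest located minimum at ωB97M-V/def2-TZVP//B3LYP-D3(BJ)/def2-SVP in the gas phase.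

The same geometries can also carry other methods. On the geometries optimised at B3LYP-D3(BJ)/def2-SVP, the saddle point's and those of the minima on both sides, the barrier in electronic energy above the reactant at its lowest located minimum in the gas phase comes to 49.6 kcal/mol at B3LYP-D3(BJ)/def2-SVP, 50.9 kcal/mol at B3LYP-D3(BJ)/def2-TZVP, 54.6 kcal/mol at M06-2X/6-31G(d), 53.0 kcal/mol at ωB97X-D/def2-SVP and 52.9 kcal/mol at ωB97M-V/def2-TZVP. For one of these methods, in electronic energy in the gas phase, the change from B3LYP-D3(BJ)/def2-SVP to M06-2X/6-31G(d)//B3LYP-D3(BJ)/def2-SVP raises the barrier, counted from the reactant at its lowest located minimum, by 5.0 kcal/mol.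

Continuum solvent models come last. Going from the gas phase to the SMD (solvation model based on density) continuum model of acetonitrile at B3LYP-D3(BJ)/def2-SVP, in electronic energy, moves the barrier, counted from the reactant at its lowest located minimum, by 0.5 kcal/mol, which counts as about the same. Going from the gas phase to the SMD (solvation model based on density) continuum model of toluene at B3LYP-D3(BJ)/def2-SVP, in electronic energy, moves the barrier, counted from the reactant at its lowest located minimum, by 0.3 kcal/mol, which counts as about the same.

The step leads on to furan and dihydrogen. The path has a reaction energy of 12.5 kcal/mol in electronic energy between the minima at the two ends of the path at ωB97M-V/def2-TZVP//B3LYP-D3(BJ)/def2-SVP in the gas phase. The two sides have a reaction energy of 13.8 kcal/mol in electronic energy between the separate, relaxed molecules of the two sides at ωB97M-V/def2-TZVP//B3LYP-D3(BJ)/def2-SVP in the gas phase. The blind forecast of 12.0 kcal/mol for the reaction energy in electronic energy between the separate, relaxed molecules of the two sides at ωB97M-V/def2-TZVP//B3LYP-D3(BJ)/def2-SVP in the gas phase lies 1.8 kcal/mol under the calculated value and counts as a hit.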